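`CC(C)[C-:6]([N+:2](C)=[CH2:1])/[CH:7]=[C:5](/C)[CH3:3]`

Student: How do I follow H3 from the methyl group to the methylene end of this ylide?

Tutor: Start with the bonds that have to be made and broken, and read them off the reaction as drawn: `CC(C)[C-:6]([N+:2](C)=[CH2:1])/[CH:7]=[C:5](/C)[CH3:3]>>CC(C)/[C:6]([N:2](C)[CH3:1])=[CH:7]/[C:5](C)=[CH2:3]`. H3 sits on C3 in the reactant and on C1 in the product: H3-C3 breaks and H3-C1 forms. As drawn, from left to right, this step is a [1,6] shift of hydrogen from a methyl group, cis to the dipole on the far carbon of the vinyl group, to the methylene end of a vinyl azomethine ylide, giving an N-methyl-1-aminodiene. One convention for all that comes below: the bond orders are of Wiberg's kind, in the IAO basis.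

Now read the rest of the drawing. C3 is a methyl carbon on C5, and C5 carries a second methyl group and a double bond to C7. C7 is joined to C6, which bears an isopropyl group, a formal negative charge and the bond to N2. N2 carries a formal positive charge, a methyl group and a double bond to C1. The two carbons that share H3 are linked through the chain C3, C5, C7, C6, N2, C1. On the product side both formal charges are gone. N2-C1 drops to a single bond, and C5-C7 drops to a single bond. C7-C6 rises to a double bond, and C3-C5 rises to a double bond. C1 ends up as a second methyl group on N2, and C3 as a methylene end on C5.

The drawing leaves open what lies between these two structures, and for that we turn to the calculation. For the numbers, energies are given in electronic energy at B3LYP-D3(BJ)/def2-SVP in the gas phase and a barrier is counted from the minimum at the reactant end of the path, unless something else is named. The path runs in one stage.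

Look at H3 and its two carbons, C3 and C1. 3% into the stretch of the path in which the bonds change, the electronic energy at B3LYP-D3(BJ)/def2-SVP in the gas phase stands at 1.2 kcal/mol above the minimum at the reactant end of the path; H3-C1 is 1.97 Å long (bond order 0.10), H3-C3 is 1.13 Å long (0.85).

Where does the transition state lie? The transition state is reached at 43% of the stretch of the path in which the bonds change.

How high does the path stand there? The climb comes out as a 3.4 kcal/mol barrier in electronic energy above the minimum at the reactant end of the path at B3LYP-D3(BJ)/def2-SVP in the gas phase. Beside it stands a 6.3 kcal/mol barrier in electronic energy above the minimum at the reactant end of the path at ωB97M-V/def2-TZVP//B3LYP-D3(BJ)/def2-SVP in the gas phase.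

How far have H3-C3 and H3-C1 changed at the transition state? The two forming and breaking bonds have made 34% of their change in bond order at the transition state, on average: by that measure (under 40% early, over 60% late) it is early; where it lies on the way, in per cent of the stretch, is another measure.

Now return to H3 on the other side of the barrier, with C1 and C3 in view once more. 76% into the stretch of the path in which the bonds change, the electronic energy at B3LYP-D3(BJ)/def2-SVP in the gas phase stands at 10.9 kcal/mol below the minimum at the reactant end of the path; H3-C1 is 1.12 Å long (bond order 0.83), H3-C3 is 1.75 Å long (0.11). The path goes on beyond the point at 76% of that stretch: the energy there is still 12.7 kcal/mol above the minimum at the product end of the path. The calculation gives a reaction energy that comes to -23.6 kcal/mol in electronic energy between the minima at the two ends of the path at B3LYP-D3(BJ)/def2-SVP in the gas phase.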